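The groups on the reacting atoms can be read straight off the drawing: `COc1ccc([N:1]=[N+:4]=[N-:2])cc1.C[C:9]#[C:5]Br>>COc1ccc(-[n:1]2[n:4][n:2][c:5](Br)[c:9]2C)cc1`. The step drawn here, read from left to right, is a 1,3-dipolar cycloaddition of an azide to an alkyne.

The azide `COc1ccc([N:1]=[N+:4]=[N-:2])cc1` is a chain of three nitrogens, N1, N4 and N2. N1 is joined to a benzene ring, and that ring carries a methoxy group on the carbon para to the azide. N4 has the formal positive charge. N2, at the open end of the chain, has the formal negative charge and bears no substituent. In the alkyne `C[C:9]#[C:5]Br`, C9 bears a methyl group and C5 bears a bromine atom, so neither alkyne carbon has a hydrogen on it. Each end of the triple bond thus carries a different group, and the two ends of the azide differ as well: one bears the ring and the other is bare.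

Two new bonds form in this step, and no bond breaks. N1-C9 forms, joining the ring-bearing nitrogen to the methyl-bearing carbon. N2-C5 forms, joining the bare end of the azide to the bromine-bearing carbon. The N4-N2 bond, drawn double in the azide, and the C9-C5 bond, drawn triple in the alkyne, both end up inside the new ring. The product `COc1ccc(-[n:1]2[n:4][n:2][c:5](Br)[c:9]2C)cc1` is a neutral triazole, a five-membered ring of N1, N4, N2, C5 and C9. N1 now bears the methoxyphenyl group, C9 the methyl group and C5 the bromine.

On geometries from B3LYP-D3(BJ)/def2-SVP throughout: electronic energies in the gas phase, with barriers from the separated molecules. 15.8 kcal/mol at B3LYP-D3(BJ)/def2-SVP, 20.9 kcal/mol at ωB97M-V/def2-TZVP: this step's barrier moves by +5.1 kcal/mol between the two. Among the 131 steps of its class computed alike the median move is +5.8 kcal/mol; between +5.1 kcal/mol and +6.7 kcal/mol lie eight of ten: this step lies at the lower edge of that span. In eight of ten or more of these steps the class's median, added to the barrier at B3LYP-D3(BJ)/def2-SVP, gave the barrier at ωB97M-V/def2-TZVP to within 0.9 kcal/mol: on a next step of the class computed alike allow for that much. On this step itself 15.8 kcal/mol with the median added gives 21.6 kcal/mol, 0.7 kcal/mol from the 20.9 kcal/mol at ωB97M-V/def2-TZVP: within that allowance; with nothing added the two barriers lie 5.1 kcal/mol apart; this step is itself among the 131 steps counted.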